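The bonds to be made in `C[C:2]#[N+:4][CH2-:8].CC(C)[C:7]#[C:6]C>>CC(C)[C:7]1=[C:6](C)[CH2:8][N:4]=[C:2]1C` are C2-C7 and C8-C6. As drawn, from left to right, this step is a 1,3-dipolar cycloaddition of a nitrile ylide to an alkyne. The nitrile ylide links C2, N4 and C8 in a row: a methyl group sits on C2, a triple bond joins C2 to N4, and C8 is a methylene end. As drawn, N4 carries the positive formal charge and C8 the negative one. The alkyne has its triple bond between C7 and C6; C7 bears an isopropyl group and C6 a methyl group. The product is one neutral molecule, a five-membered ring running N4, C2, C7, C6, C8 and back to N4. New on the product side are two carbon-carbon single bonds: C2-C7 joins the methyl-bearing end of the ylide to the isopropyl-bearing carbon of the alkyne, and C8-C6 joins the methylene end to the methyl-bearing carbon of the alkyne. What is gone is one of the three bonds between C7 and C6, which a double bond joins in the product, and one of the three between C2 and N4, likewise joined by a double bond there. The two formal charges of the ylide are absent from the product. A reaction energy is the difference between the separate, relaxed molecules of the two sides; the geometries come from B3LYP-D3(BJ)/def2-SVP and stay the same at both levels; electronic energies in the gas phase are used throughout. This step's reaction energy is -80.4 kcal/mol at B3LYP/def2-SVP and -89.5 kcal/mol at B3LYP-D3(BJ)/def2-SVP; that is a shift of -9.1 kcal/mol. For this class (296 counted steps), the median shift is -7.3 kcal/mol and eight of ten fall between -9.4 kcal/mol and -5.8 kcal/mol; among those counted, this step lies inside that span. For a further step in this class, the estimate of the reaction energy at B3LYP-D3(BJ)/def2-SVP is the value at B3LYP/def2-SVP less 7.3 kcal/mol, usually to within 2.1 kcal/mol, that span's farthest reach from its median; what the margin covers is the shift's spread among the counted steps, not the error of either level. For this step the rule yields -80.4 kcal/mol less 7.3 kcal/mol, that is -87.7 kcal/mol, where B3LYP-D3(BJ)/def2-SVP gives -89.5 kcal/mol; the difference, 1.8 kcal/mol, is inside the margin.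

How often such an estimate holds was counted on some computed cases of the class; for further cases it may hold less often.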